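Which bonds have to be made and broken in `[CH:4]#[N+:5][CH2-:2].CC(C)(C)C(=O)[CH:7]=[CH2:6]>>CC(C)(C)C(=O)[C@@H:7]1[CH2:2][N:5]=[CH:4][CH2:6]1`, and what margin should I keep on a further step like it?

The bonds to make are C4-C6 and C2-C7, and no atom has to leave its partner. What is given up lies inside multiple bonds: C6-C7 drops to a single bond, and the triple bond between C4 and N5 becomes a double bond. As drawn, from left to right, this step is a 1,3-dipolar cycloaddition of a nitrile ylide to an alkene.

Now take each molecule slowly. In the ylide, `[CH:4]#[N+:5][CH2-:2]`, C4 carries one hydrogen and N5 carries the formal plus charge, while C2, a methylene end bound to N5, carries the formal minus charge. The alkene, `CC(C)(C)C(=O)[CH:7]=[CH2:6]`, is a ketone with a tert-butyl group on one side of its carbonyl group and a vinyl group on the other: C7 is the vinyl carbon bound to the carbonyl carbon and carries one hydrogen, and C6 is the methylene end. On the product side, `CC(C)(C)C(=O)[C@@H:7]1[CH2:2][N:5]=[CH:4][CH2:6]1` is one neutral molecule, a five-membered ring of C2, N5, C4, C6 and C7, with both formal charges gone. The carbonyl group with its tert-butyl group stands on C7, a stereocentre as drawn, and C2 and C6 are the ring methylene groups on either side of it.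

The energies are electronic, in the gas phase; by reaction energy is meant the difference between the separate, relaxed molecules of the two sides; the two levels differ in how the energy is computed, not in the structures: the geometries are those of B3LYP-D3(BJ)/def2-SVP. For this step the calculation gives a reaction energy of -73.6 kcal/mol at M06-2X/def2-TZVP and of -76.8 kcal/mol at ωB97M-V/def2-TZVP; that is a shift of -3.2 kcal/mol. Within the class, over 262 counted steps, the shift has its median at -3.8 kcal/mol; -4.3 kcal/mol to -3.4 kcal/mol holds eight of ten; this step is among those counted and lies over that span. Given a further step of the class, take 3.8 kcal/mol off its reaction energy at M06-2X/def2-TZVP to estimate the one at ωB97M-V/def2-TZVP, with a margin of 0.5 kcal/mol, as far as that span reaches from the median; what the margin covers is the shift's spread among the counted steps, not the error of either level. This step by the rule: -73.6 kcal/mol less 3.8 kcal/mol comes to -77.4 kcal/mol; the value computed at ωB97M-V/def2-TZVP is -76.8 kcal/mol; the two values lie 0.6 kcal/mol apart, outside the margin.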